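Let us start with what stands on the board: `CC(C)(C)[C:3]1([C:8](=O)[N-:4][Br:7])CC1>>CC(C)(C)[C:3]1([N:4]=[C:8]=O)CC1.[Br-:7]`. C3 carries a tert-butyl group and the carbonyl carbon C8, and it is also a member of a ring. That ring, as drawn, has three carbon atoms. N4 sits next to C8, bears the formal negative charge and holds the bromine, Br7. On the right-hand side, N4 stands on C3, and Br7 has gone off alone as an anion.

As drawn, from left to right, this step is a Hofmann rearrangement of an N-haloamide anion to an isocyanate and a halide ion.

Now we mark the changes on the drawing. One bond forms, C3-N4. Two bonds break, C3-C8 and N4-Br7. C8-N4 rises to a double bond.

All of this passes over one saddle point, and that raises our questions. How high is it? When a colleague asks for the barrier, which number do we quote? How does that number move when we change the kind of energy, and how does it move when we keep the geometries and change the level?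

We agree on a convention: unless the sentence names something else, read every energy as electronic energy at ωB97M-V/def2-TZVP on geometries from B3LYP-D3(BJ)/ma-def2-SVP (with p functions on hydrogen) in a conductor-like polarizable continuum model of water and every barrier as measured from the reactant at its lowest located minimum; the geometries were optimised in that medium too. Our starting entry, the bare one, is a 16.8 kcal/mol barrier above the reactant at its lowest located minimum, in electronic energy at ωB97M-V/def2-TZVP//B3LYP-D3(BJ)/ma-def2-SVP (with p functions on hydrogen) in a conductor-like polarizable continuum model of water.

Now we walk through the kinds of energy, one at a time. With vibrations at their zero point, we write a 15.3 kcal/mol barrier above the reactant at its lowest located minimum, in electronic energy with zero-point energy at ωB97M-V/def2-TZVP//B3LYP-D3(BJ)/ma-def2-SVP (with p functions on hydrogen) in a conductor-like polarizable continuum model of water. Enthalpy is the next entry, with a 15.5 kcal/mol barrier above the reactant at its lowest located minimum, in enthalpy at ωB97M-V/def2-TZVP//B3LYP-D3(BJ)/ma-def2-SVP (with p functions on hydrogen) in a conductor-like polarizable continuum model of water.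

The free energy of activation is the difference in free energy between the saddle point and the starting minimum, the quantity that enters a rate constant.

For that kind, the calculation has a 14.9 kcal/mol barrier above the reactant at its lowest located minimum, in free energy (harmonic, 1 atm) at ωB97M-V/def2-TZVP//B3LYP-D3(BJ)/ma-def2-SVP (with p functions on hydrogen) in a conductor-like polarizable continuum model of water. Treating the low modes differently, we note a 15.0 kcal/mol barrier above the reactant at its lowest located minimum, in free energy (low modes after Grimme, 1 atm) at ωB97M-V/def2-TZVP//B3LYP-D3(BJ)/ma-def2-SVP (with p functions on hydrogen) in a conductor-like polarizable continuum model of water. Then comes the standard state, and the harmonic entry becomes a 14.9 kcal/mol barrier above the reactant at its lowest located minimum, in free energy (harmonic, 1 M) at ωB97M-V/def2-TZVP//B3LYP-D3(BJ)/ma-def2-SVP (with p functions on hydrogen) in a conductor-like polarizable continuum model of water. The entry with the low modes treated after Grimme becomes a 15.0 kcal/mol barrier above the reactant at its lowest located minimum, in free energy (low modes after Grimme, 1 M) at ωB97M-V/def2-TZVP//B3LYP-D3(BJ)/ma-def2-SVP (with p functions on hydrogen) in a conductor-like polarizable continuum model of water.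

Next we leave the structures alone and go back to electronic energy. What do the other levels say about this one saddle point? On the geometries optimised at B3LYP-D3(BJ)/ma-def2-SVP (with p functions on hydrogen), the saddle point's and those of the minima on both sides, the barrier in electronic energy above the reactant at its lowest located minimum in a conductor-like polarizable continuum model of water comes to 13.0 kcal/mol at B3LYP-D3(BJ)/ma-def2-SVP (with p functions on hydrogen), 15.0 kcal/mol at PBE0-D3(BJ)/def2-TZVP, 16.4 kcal/mol at ωB97X-D/def2-TZVP and 16.8 kcal/mol at ωB97M-V/def2-TZVP.

Where does the step lead? The step ends with a -43.4 kcal/mol reaction energy between the minima at the two ends of the path, in electronic energy at ωB97M-V/def2-TZVP//B3LYP-D3(BJ)/ma-def2-SVP (with p functions on hydrogen) in a conductor-like polarizable continuum model of water. The path also carries a -47.1 kcal/mol reaction energy between the minima at the two ends of the path, in electronic energy at B3LYP-D3(BJ)/ma-def2-SVP (with p functions on hydrogen) in a conductor-like polarizable continuum model of water.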